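What sits at the reacting atoms as drawn? In the reactant `C[C:5](=O)[O:8]/[CH:1]=[CH:7]\[CH:4]=[N:6]\c1cccc(C#N)c1`, the acetyl carbon C5 bears a methyl group and a carbonyl oxygen, and its third neighbour is the ester oxygen O8. The other bond of O8 runs to C1. At the far end of the chain stands N6, an imine nitrogen, doubly bonded to C4 and singly bonded to a phenyl ring with a cyano group meta to N6.

What links O8 and N6? Three carbons stand between them, C1, C7 and C4, each carrying one hydrogen. C1 and C7 share a double bond, and C7 and C4 share a single bond.

What is the molecule on the other side? The product `C[C:5](=O)[N:6](c1cccc(C#N)c1)/[CH:4]=[CH:7]\[CH:1]=[O:8]` is an amide. Its nitrogen N6 carries the acetyl carbon C5, the cyanophenyl ring and C4. C4 is doubly bonded to C7, and C1 is an aldehyde carbon with O8 as its carbonyl oxygen.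

As drawn, from left to right, this step is a 1,5-shift of an acyl group from oxygen to nitrogen.

Which bonds are new and which are gone? N6-C5 forms and O8-C5 breaks. C4-C7 rises to a double bond, and C1-O8 rises to a double bond. N6-C4 drops to a single bond, and C7-C1 drops to a single bond.

How do the neighbours of the reacting atoms stand on each side? N6 has two neighbours in the reactant and three in the product. O8 has two neighbours in the reactant and one in the product. Both molecules are drawn neutral, with no formal charge on any atom.

Each reaction energy is taken between the reactant and the product, each at its lowest located minimum; the geometries come from B3LYP-D3(BJ)/def2-SVP and stay the same at both levels; the comparison is of electronic energies in the gas phase. From B3LYP-D3(BJ)/def2-SVP to B3LYP-D3(BJ)/def2-TZVP this step's reaction energy goes from -3.2 kcal/mol to -2.0 kcal/mol; that is a shift of +1.2 kcal/mol. Among the 156 steps counted for this class, the median shift is +1.5 kcal/mol, with eight of ten between +0.6 kcal/mol and +2.4 kcal/mol; among those counted, this step lies inside that span. As to a further step of the class, the reaction energy at B3LYP-D3(BJ)/def2-TZVP is estimated as the one at B3LYP-D3(BJ)/def2-SVP plus 1.5 kcal/mol, with a margin of 0.9 kcal/mol, that span's farthest reach from its median; it is the shift's spread that the margin measures: how near either level comes to the true value is another matter. Applied to this step, the rule turns -3.2 kcal/mol into -1.7 kcal/mol (plus 1.5 kcal/mol), against -2.0 kcal/mol at B3LYP-D3(BJ)/def2-TZVP; the difference, 0.3 kcal/mol, is inside the margin.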